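`O=[C:8]1[CH2:2][C@@H:5](c2cccc(Cl)c2)[O:4]1`

A: On seeing the four-membered lactone ring, the forecaster thought of a cycloreversion. C8 and O4 would leave as carbon dioxide, and C2 and C5 would end up in the alkene of a substituted styrene.

B: Take me through the drawing before we go on. What is attached to what?

A: The whole step is `O=[C:8]1[CH2:2][C@@H:5](c2cccc(Cl)c2)[O:4]1>>O=[C:8]=[O:4].Clc1cccc([CH:5]=[CH2:2])c1`. C5 carries the aryl ring with its meta chlorine, and C2 is a methylene between C5 and the carbonyl carbon C8. C2-C8 and C5-O4 are the two bonds that break. C2-C5 and O4-C8 each rise to a double bond.

B: Which of the two breaking bonds did the forecaster want to be the longer one?

A: It reasoned that the aryl ring on C5 would delocalize positive charge as C5-O4 stretched. The forecaster judged that the meta chlorine would withdraw somewhat and that the ring would still stabilize C5 strongly. So C5-O4 should be the longer bond. The forecaster argued that C2-C8 would stretch less, since its cleavage would generate less stabilized character.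

B: And the height of the barrier?

A: The forecaster reasoned that forming a very stable small molecule would make the step feasible. It argued that two sigma bonds breaking in one step would still weigh against it.

B: What look did it give the transition state?

A: The forecaster concluded that both bonds would be stretched and that the new pi bonds would be only partly formed. It expected a central transition state.

B: Now the calculation. Begin with the carbon-carbon bond of the ring.

A: The path starts from C2-C8 measuring 1.53 Å at the reactant end of the path and arrives at C2-C8 measuring 1.73 Å at the transition state. The forecast of 1.95 Å for C2-C8 came out 0.22 Å too long.

B: The carbon-oxygen bond of the ring?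

A: The computed path has C5-O4 measuring 1.46 Å at the reactant end of the path, then C5-O4 measuring 2.23 Å at the transition state. The forecast of 2.15 Å for C5-O4 came out 0.08 Å too short, which counts as a hit.

B: Distances are one measure. What do the bonds themselves look like at that point?

A: Charges are IAO charges and bond orders are Wiberg bond orders in the IAO basis, at B3LYP-D3(BJ)/def2-SVP. The two ring bonds that break stand at C2-C8 with a bond order of 0.63 at the transition state and C5-O4 with a bond order of 0.17. The other pair stands at C2-C5 with a bond order of 1.22 and O4-C8 with a bond order of 1.49.

B: How far has each ring bond come, then?

A: C2-C8 has made 34% of its change in bond order. For the other one, C5-O4 has made 81% of its change in bond order. On average the two breaking bonds stand at 58% of their change in bond order. The blind forecast that the transition state would be central holds: the saddle point is central.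

B: What does the motion across the saddle point consist of?

A: The optimised structure has a single imaginary frequency of 761i cm-1. Of the stretching of the two breaking bonds in the imaginary mode, C2-C8 makes up 73%. The path runs in one stage.

B: And the atoms of the departing carbon dioxide, what do they carry?

A: O4 carries -0.36 e on O4 at the reactant end of the path and then -0.53 e on O4 at the transition state. C8 carries 0.53 e on C8 at the reactant end of the path and then 0.57 e on C8 at the transition state.

B: That leaves the energies.

A: Unless something else is named, an energy here is an electronic energy at ωB97X-D/def2-TZVP on geometries from B3LYP-D3(BJ)/def2-SVP in the gas phase, and a barrier is counted from the reactant at its lowest located minimum. The overall step comes with a reaction energy of -11.7 kcal/mol in electronic energy between the separate, relaxed molecules of the two sides at ωB97X-D/def2-TZVP//B3LYP-D3(BJ)/def2-SVP in the gas phase.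

B: And the climb to the saddle point?

A: The calculation gives a barrier of 38.5 kcal/mol in electronic energy above the reactant at its lowest located minimum at ωB97X-D/def2-TZVP//B3LYP-D3(BJ)/def2-SVP in the gas phase. The blind forecast of 35.0 kcal/mol for the barrier in electronic energy above the reactant at its lowest located minimum at ωB97X-D/def2-TZVP//B3LYP-D3(BJ)/def2-SVP in the gas phase came out 3.5 kcal/mol too low.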